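Bonds to make and break, by label, in `C[C:8](=O)[O:1]/[CH:7]=[N:4]/c1ccc(F)cc1>>C[C:8](=O)[N:4](c1ccc(F)cc1)[CH:7]=[O:1]`: N4-C8 is made and O1-C8 is broken. The step drawn here, read from left to right, is a Mumm rearrangement. Left side: one neutral molecule with an imine carbon at C7. C7 carries one hydrogen, is double-bonded to N4 and single-bonded to O1. O1 is the oxygen of an acetate unit, tied to the acetyl carbon C8. C8 holds a methyl group and a carbonyl oxygen that has no label. N4 carries a para-fluorophenyl ring. Right side: one neutral molecule again, an isomer of the left one, and this time an imide. N4 has three single bonds, to the ring, to C7 and to C8, which gives it one formyl group and one acetyl group. O1 is the formyl oxygen and C7 the formyl carbon. C8 passes from O1 to N4, with its methyl group and its carbonyl oxygen. C7-N4 drops to a single bond. C7-O1 rises to a double bond. All energies are electronic energies in the gas phase; both levels are run on one set of geometries, from B3LYP-D3(BJ)/def2-SVP; each reaction energy is taken between the reactant and the product, each at its lowest located minimum. For this step the calculation gives a reaction energy of -13.7 kcal/mol at B3LYP-D3(BJ)/def2-SVP and of -12.1 kcal/mol at B3LYP-D3(BJ)/def2-TZVP, a shift of +1.6 kcal/mol. For this class (147 counted steps), the median shift is +2.1 kcal/mol and eight of ten fall between +1.2 kcal/mol and +2.8 kcal/mol; this step, one of those counted, lies inside that span. For a further step of this class, its reaction energy at B3LYP-D3(BJ)/def2-SVP plus 2.1 kcal/mol stands for the one at B3LYP-D3(BJ)/def2-TZVP; 0.9 kcal/mol is the margin, as far as that span reaches from the median; what the margin covers is the shift's spread among the counted steps, not the error of either level. This step by the rule: -13.7 kcal/mol plus 2.1 kcal/mol comes to -11.6 kcal/mol; at B3LYP-D3(BJ)/def2-TZVP the calculation gives -12.1 kcal/mol, a gap of 0.5 kcal/mol, inside the margin.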